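A: The forecaster thought about the five reacting atoms before anything else. Here they stand with their labels: `COC[C:3]#[C:2][CH2:7][O:5][S:9]c1ccccc1>>COC[C:3](=[C:2]=[CH2:7])[S@@:9](c1ccccc1)=[O:5]`.

A: As drawn, from left to right, this step is a [2,3]-sigmatropic rearrangement of a propargylic sulfenate to an allenyl sulfoxide.

B: Read the drawing for me. What is joined to what on the left?

A: The chain runs from the methoxymethyl group through C3 and C2 to C7, then on through O5 and S9 to the phenyl group. C3 and C2 share the triple bond. On the right, S9 sits on C3 and carries the phenyl group and a terminal O5, while C3, C2 and C7 make up the allene.

B: So which bonds must change?

A: C3-S9 forms and C7-O5 breaks. C2-C7 gains double-bond character, and O5-S9 gains double-bond character too, while C3-C2 drops from a triple to a double bond.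

B: What did the forecaster picture from that?

A: The forecaster pictured S9, O5, C7, C2 and C3 closing into one cyclic transition state. The forecaster reasoned that a sulfur lone pair would attack C3 as C7-O5 stretched.

B: And how far along the way should that point lie?

A: The forecaster reasoned that the sulfoxide would be much more stable than the sulfenate. It concluded that the transition state should sit early.

B: What should that mean for the two bonds?

A: C7-O5 should be only moderately stretched at that point, and C3-S9 should be still long and barely formed. The forecaster guessed a figure for each.

B: And the height of the climb?

A: The forecaster judged that the weak carbon-oxygen bond would lengthen easily. It expected a low barrier and guessed a figure for that as well.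

B: Now the calculation. Is there a genuine saddle point?

A: The optimised structure has a single imaginary frequency of 275i cm-1. Within that mode, C7-O5 makes up 66% of the stretching of the two forming and breaking bonds in the imaginary mode, and C3-S9 makes up 34% of the stretching of the two forming and breaking bonds in the imaginary mode.

B: Take the breaking bond on its own.

A: The path opens with C7-O5 measuring 1.43 Å at the reactant end of the path, and the saddle point has C7-O5 measuring 1.95 Å at the transition state. The forecast of 1.92 Å for C7-O5 came out 0.03 Å too short, which counts as a hit.

B: Now the forming bond, from the other side of the path.

A: The sulfoxide has C3-S9 measuring 1.87 Å at the product end of the path, and the saddle point has C3-S9 measuring 2.34 Å at the transition state. The forecast of 2.50 Å for C3-S9 came out 0.16 Å too long.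

B: Turn to the electrons.

A: The bond orders are of Wiberg's kind, in the IAO basis and the charges are IAO charges, at B3LYP-D3(BJ)/def2-SVP. The two drawn changes stand at C3-S9 with a bond order of 0.35 at the transition state and C7-O5 with a bond order of 0.44.

B: What of the remaining bonds in the ring?

A: The same structure shows C2-C7 with a bond order of 1.44, O5-S9 with a bond order of 1.14 and C3-C2 with a bond order of 2.32.

B: How far has each of the two drawn changes come?

A: C3-S9 has made 45% of its change in bond order, and C7-O5 has made 54% of its change in bond order. On average the two forming and breaking bonds stand at 50% of their change in bond order, with a synchronicity of 0.91 at the transition state. The blind forecast that the transition state would be early does not hold: the saddle point is central.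

B: Does anything sit on the path between the two ends?

A: Along the path the bonds change in one stage.

B: Where does the charge go on the way to the saddle point? Start with sulfur.

A: The path has a charge of 0.36 e on S9 at the reactant end of the path and a charge of 0.72 e on S9 at the transition state.

B: And the oxygen that it carries?

A: For that atom the calculation has a charge of -0.50 e on O5 at the reactant end of the path and a charge of -0.67 e on O5 at the transition state.

B: The two carbon ends of the rearranging chain?

A: The carbon on the oxygen side has a charge of -0.05 e on C7 at the reactant end of the path and a charge of -0.15 e on C7 at the transition state. The carbon on the sulfur side has a charge of -0.05 e on C3 at the reactant end of the path and a charge of -0.09 e on C3 at the transition state.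

B: That leaves the energies.

A: Energies are given in enthalpy at ωB97M-V/def2-TZVP//B3LYP-D3(BJ)/def2-SVP in the gas phase and a barrier is counted from the reactant at its lowest located minimum, unless something else is named. For the step as a whole the calculation gives a -3.1 kcal/mol reaction energy between the reactant and the product, each at its lowest located minimum, in enthalpy at ωB97M-V/def2-TZVP//B3LYP-D3(BJ)/def2-SVP in the gas phase.

B: Does a continuum medium change the barrier?

A: Going from the gas phase to the SMD (solvation model based on density) continuum model of acetonitrile at B3LYP-D3(BJ)/def2-SVP, in electronic energy, moves the barrier, counted from the reactant at its lowest located minimum, by 0.7 kcal/mol: the two values count as about the same. For the other medium, going from the gas phase to the SMD (solvation model based on density) continuum model of toluene at B3LYP-D3(BJ)/def2-SVP, in electronic energy, moves the barrier, counted from the reactant at its lowest located minimum, by 0.4 kcal/mol: the two values count as about the same.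

B: And the barrier itself, method by method?

A: The barrier in enthalpy above the reactant at its lowest located minimum in the gas phase, always with the saddle point and the minima on both sides as optimised at B3LYP-D3(BJ)/def2-SVP, comes to 17.5 kcal/mol at B3LYP-D3(BJ)/def2-SVP, 17.6 kcal/mol at B3LYP/6-31G(d), 24.0 kcal/mol at M06-2X/6-31G(d), 13.8 kcal/mol at PBE0-D3(BJ)/def2-TZVP and 19.4 kcal/mol at ωB97M-V/def2-TZVP. The blind forecast of 18.0 kcal/mol for the barrier in enthalpy above the reactant at its lowest located minimum at ωB97M-V/def2-TZVP//B3LYP-D3(BJ)/def2-SVP in the gas phase came out 1.4 kcal/mol too low, which counts as a hit.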